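I look at what is drawn: `[CH2:8]=[CH:4][CH:9]=[CH2:7].c1coc(C[CH:5]=[O:2])c1>>c1coc(C[C@H:5]2[CH2:8][CH:4]=[CH:9][CH2:7][O:2]2)c1`. C5 is the aldehyde carbon. It carries O2, one hydrogen and a methylene group, and that methylene holds a furan ring. C8 and C7 are the methylene ends of the diene, with C4 and C9 between them. None of these four carbons bears a substituent. Two bonds form: C8-C5 and C7-O2. C5-O2 drops to a single bond. C8-C4 and C9-C7 each drop to a single bond, and C4-C9 rises to a double bond. The product ring holds six atoms, five carbons and O2.

The step drawn here, read from left to right, is a hetero-Diels-Alder reaction of a diene with a heterodienophile.

The transition state is exo. Now I think about what the structures promise. The forecaster reasoned that a carbonyl partner would be weak without activation. The forecaster thought that the furan-bearing group would neither lower the acceptor orbital nor stabilise developing charges. It expected the barrier to show this lack of activation. The forecaster argued that the lost carbonyl double bond would be repaid by a new carbon-carbon bond, a new carbon-oxygen bond and the new internal double bond. The forecaster reasoned that a carbonyl pi bond would be stronger than an alkene pi bond. One would expect a downhill step, but one that should release less than an ethylene cycloaddition.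

I need a convention before any energy. Unless something else is named, an energy here is an electronic energy at ωB97M-V/def2-TZVP on geometries from B3LYP-D3(BJ)/def2-SVP in the gas phase and a barrier is counted from the separated molecules. The calculation gives a barrier of 24.7 kcal/mol in electronic energy above the separated molecules at ωB97M-V/def2-TZVP//B3LYP-D3(BJ)/def2-SVP in the gas phase. For the climb itself, the blind forecast of 29.0 kcal/mol for the barrier in electronic energy above the separated molecules at ωB97M-V/def2-TZVP//B3LYP-D3(BJ)/def2-SVP in the gas phase lies 4.3 kcal/mol over the calculated value.

Next I ask where that count starts. The separated molecules are one zero. The complex of the two partners is another. The second zero brings a barrier of 25.6 kcal/mol in electronic energy above the complex of the two partners at ωB97M-V/def2-TZVP//B3LYP-D3(BJ)/def2-SVP in the gas phase.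

I check the two zeros at the level of the geometries as well. Counted from the complex of the two partners the barrier in electronic energy at B3LYP-D3(BJ)/def2-SVP in the gas phase is 2.2 kcal/mol higher than counted from the separated molecules. One caution: in a basis of this size each partner borrows the other's basis functions once the two are close, which lowers the complex and the transition state by a few kcal/mol against the separated molecules (basis-set superposition).

Now I hold the geometries still and change the level. Side by side, the barrier in electronic energy above the separated molecules in the gas phase, always with the saddle point and the minima on both sides as optimised at B3LYP-D3(BJ)/def2-SVP, comes to 19.4 kcal/mol at B3LYP-D3(BJ)/def2-SVP, 22.9 kcal/mol at B3LYP-D3(BJ)/def2-TZVP, 24.4 kcal/mol at ωB97X-D/6-311+G(d,p), 22.6 kcal/mol at ωB97X-D/def2-SVP and 24.7 kcal/mol at ωB97M-V/def2-TZVP. I take the shifts one at a time. First, going from B3LYP-D3(BJ)/def2-SVP to B3LYP-D3(BJ)/def2-TZVP//B3LYP-D3(BJ)/def2-SVP, in electronic energy in the gas phase, raises the barrier, counted from the separated molecules, by 3.5 kcal/mol. Next, going from B3LYP-D3(BJ)/def2-SVP to ωB97X-D/def2-SVP//B3LYP-D3(BJ)/def2-SVP, in electronic energy in the gas phase, raises the barrier, counted from the separated molecules, by 3.2 kcal/mol. Finally, going from B3LYP-D3(BJ)/def2-SVP to ωB97X-D/6-311+G(d,p)//B3LYP-D3(BJ)/def2-SVP, in electronic energy in the gas phase, raises the barrier, counted from the separated molecules, by 5.0 kcal/mol.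

Last I swap the medium, one model at a time. At B3LYP-D3(BJ)/def2-SVP, in electronic energy, a conductor-like polarizable continuum model of acetonitrile in place of the gas phase raises the barrier, counted from the separated molecules, by 1.7 kcal/mol. Then, at B3LYP-D3(BJ)/def2-SVP, in electronic energy, the SMD (solvation model based on density) continuum model of acetonitrile in place of the gas phase raises the barrier, counted from the separated molecules, by 1.5 kcal/mol. The second medium comes next. At B3LYP-D3(BJ)/def2-SVP, in electronic energy, a conductor-like polarizable continuum model of toluene in place of the gas phase moves the barrier, counted from the separated molecules, by 0.9 kcal/mol: the two values count as about the same. Then, at B3LYP-D3(BJ)/def2-SVP, in electronic energy, the SMD (solvation model based on density) continuum model of toluene in place of the gas phase moves the barrier, counted from the separated molecules, by 0.8 kcal/mol: the two values count as about the same.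

Where does the step lead? The path shows a reaction energy that comes to -25.6 kcal/mol in electronic energy between the minima at the two ends of the path at B3LYP-D3(BJ)/def2-SVP in the gas phase. I read a reaction energy that comes to -27.6 kcal/mol in electronic energy between the minima at the two ends of the path at ωB97M-V/def2-TZVP//B3LYP-D3(BJ)/def2-SVP in the gas phase. I also note a reaction energy that comes to -29.4 kcal/mol in electronic energy between the separate, relaxed molecules of the two sides at ωB97M-V/def2-TZVP//B3LYP-D3(BJ)/def2-SVP in the gas phase. On the energy of the whole step, the blind forecast of -20.0 kcal/mol for the reaction energy in electronic energy between the separate, relaxed molecules of the two sides at ωB97M-V/def2-TZVP//B3LYP-D3(BJ)/def2-SVP in the gas phase lies 9.4 kcal/mol over the calculated value.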